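`Brc1cc[c:6]([O:7]/[CH:2]=[N:4]/c2ccccc2)cc1`

C6 is a carbon of a benzene ring that carries bromine at the para position, and it is joined to O7. O7 links that ring to C2, which bears one hydrogen and a double bond to N4, and N4 bears a phenyl group. The step is drawn as `Brc1cc[c:6]([O:7]/[CH:2]=[N:4]/c2ccccc2)cc1>>Brc1cc[c:6]([N:4](c2ccccc2)[CH:2]=[O:7])cc1`. As drawn, from left to right, this step is a Chapman rearrangement. On the right-hand side N4 bears both rings, and C2 is a formyl carbon with O7 as its carbonyl oxygen. C6-N4 forms and C6-O7 breaks. O7-C2 rises to a double bond and C2-N4 drops to a single bond.

From the structures alone, the forecaster pictured N4 attacking C6 as in an intramolecular nucleophilic aromatic substitution. It expected the four-membered arrangement of C2, N4, C6 and O7 to be the main source of the barrier, with the nucleophile reaching C6 at a poor angle. The forecaster expected the bromine to ease the attack somewhat, and it reasoned that the phenyl on N4 would work against the attack. The forecaster judged that this geometry would keep the transition state central. It reasoned that the ring could absorb extra electron density for a while. On that account C6-N4 should build up before C6-O7 gives way. The forecaster expected no distinct intermediate and a smooth descent from the saddle point, and it concluded that the path would run in one stage.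

Unless something else is named, an energy here is an electronic energy at B3LYP-D3(BJ)/def2-SVP in the gas phase, and a barrier is counted from the minimum at the reactant end of the path. Charges are IAO charges and bond orders are Wiberg bond orders in the IAO basis.

Along the path, the atoms to watch are C6, N4 and O7. At 26% of the stretch of the path in which the bonds change the electronic energy at B3LYP-D3(BJ)/def2-SVP in the gas phase is 35.3 kcal/mol above the minimum at the reactant end of the path, with C6-N4 at 2.06 Å (bond order 0.20), C6-O7 at 1.57 Å (0.80).

Where does the transition state lie? The transition state comes at 46% of the stretch of the path in which the bonds change. For the climb to this point the calculation finds a 44.5 kcal/mol barrier in electronic energy above the minimum at the reactant end of the path at B3LYP-D3(BJ)/def2-SVP in the gas phase. Beside it stands a 44.7 kcal/mol barrier in electronic energy above the minimum at the reactant end of the path at ωB97M-V/def2-TZVP//B3LYP-D3(BJ)/def2-SVP in the gas phase. On the height of the climb, the blind forecast of 37.0 kcal/mol for the barrier in electronic energy above the minimum at the reactant end of the path at B3LYP-D3(BJ)/def2-SVP in the gas phase came out 7.5 kcal/mol too low. The blind forecast that the transition state would be central holds: judged by how far the bond changes have come, the transition state is central.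

How far along are C6-N4 and C6-O7 at the transition state? At the transition state, C6-O7 and C6-N4 are about equally far along. As for the sequence, the blind forecast that C6-N4 would change before C6-O7 along the path stays open: the calculation does not settle it. The forecast that the path would run in one stage holds: along the path the bonds change in one stage.

The bond to look at next is C6-O7. At 74% of the stretch of the path in which the bonds change the electronic energy at B3LYP-D3(BJ)/def2-SVP in the gas phase is 25.4 kcal/mol above the minimum at the reactant end of the path, with C6-N4 at 1.66 Å (bond order 0.84), C6-O7 at 2.08 Å (0.13). The point at 74% of that stretch is not the path's end: its energy stands 43.3 kcal/mol above the minimum at the product end of the path. The calculation finds a reaction energy in electronic energy between the minima at the two ends of the path at B3LYP-D3(BJ)/def2-SVP in the gas phase that comes to -17.9 kcal/mol.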